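The forecaster could see the two drawn structures, the list of bonds that change, the method and the medium. It saw no geometry of the saddle point and no energy. The step is `[H]/N=[C:4](\C)[O:6]/[C:8](C)=[CH:2]/O>>[H]/N=[C:4](\C)[C@@H:2](O)[C:8](C)=[O:6]`. In the reactant `[H]/N=[C:4](\C)[O:6]/[C:8](C)=[CH:2]/O` the imine carbon C4 hangs on the oxygen O6, which in turn sits on C8, and C8 is doubly bonded to C2, the carbon that bears the hydroxyl group. In the product `[H]/N=[C:4](\C)[C@@H:2](O)[C:8](C)=[O:6]` C4 sits on C2, and O6 is the oxygen of a methyl ketone at C8. Between the two pictures C4-C2 forms and C4-O6 breaks. C8-O6 rises to a double bond, and C8-C2 drops to a single bond. The reacting atoms C4, O6, C8 and C2 make a ring of four at the saddle point.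

From this the forecaster reasoned toward a barrier. It reasoned that a shift through a ring of four atoms should be costly. The forecaster argued that polarity would temper this cost. In the forecaster's view C4 should behave as an acyl-like centre open to attack, and C2 was thought, probably mistakenly, to be a strongly nucleophilic enol carbon: its hydroxyl group, a stronger π donor than O6, favours C8 as the nucleophilic end. The forecaster pictured the step as an attack of that enol carbon on C4 within the molecule, with O6 expected to leave as the ketone oxygen. On the geometry, the forecaster thought that both reacting bonds should be partly made and partly broken to like degrees. It reasoned that the saddle point would therefore be central between the two sides.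

Now to what the calculation gives for the geometry. The saddle point shows 2.07 Å for C4-C2 and 1.73 Å for C4-O6 at the transition state. A word on the other quantities: the charges are IAO charges and the bond orders are of Wiberg's kind, in the IAO basis, at B3LYP-D3(BJ)/def2-SVP on the data set's geometries. The calculation gives C4-C2 with a bond order of 0.35 at the transition state and C4-O6 with a bond order of 0.55. On how far each has come: C4-C2 has made 36% of its change in bond order, and C4-O6 has made 48% of its change in bond order. On the pair: the two forming and breaking bonds have made 42% of their change in bond order on average. The two bonds that only shift in order appear as C8-O6 with a bond order of 1.31 and C8-C2 with a bond order of 1.31. The charges there come out as 0.33 e on C4, -0.40 e on O6 and -0.07 e on C2.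

The next question is how high the saddle point stands. A convention comes before the energies: unless something else is named, an energy here is an electronic energy at B3LYP-D3/TZVP in the gas phase, and a barrier is counted from the reactant as the data set optimised it on its own. The RGD1 data set reports no path followed from this saddle point at a DFT level; it assigned the saddle point to this reaction with a trained classifier; the energies, at B3LYP-D3/TZVP, are the set's own, and the bond orders and charges are ours, at B3LYP-D3(BJ)/def2-SVP on the set's geometries. The calculation gives a barrier in electronic energy at B3LYP-D3/TZVP in the gas phase (above the reactant as the data set optimised it on its own) that comes to 62.4 kcal/mol. Between the two sides it gives a -15.4 kcal/mol reaction energy in electronic energy at B3LYP-D3/TZVP in the gas phase (between the molecules of the two sides, each as the data set optimised it on its own). For the way back it gives a reverse barrier in electronic energy at B3LYP-D3/TZVP in the gas phase (above the product as the data set optimised it on its own) that comes to 77.8 kcal/mol.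

That leaves the verdicts, item by item. On the barrier: the blind forecast of 36.0 kcal/mol for the barrier in electronic energy at B3LYP-D3/TZVP in the gas phase (above the reactant as the data set optimised it on its own) came out 26.4 kcal/mol too low. On the new carbon-carbon bond: the blind forecast of 2.05 Å for C4-C2 at the transition state came out 0.02 Å too short, which counts as a hit. On the carbon-oxygen bond: the forecast of 1.90 Å for C4-O6 came out 0.17 Å too long. On the position of the saddle point: the blind forecast that the transition state would be central holds: the transition state is central.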